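`C1CC1/[CH:9]=[S+:2]/[O-:3].C[C:8]#[C:7]c1ccoc1`

The question: which number is the barrier of this step, and how does it move with the kind of energy and the level of theory?

At the transition state the reacting atoms form a ring of five atoms, C9, S2, O3, C8 and C7, in the reaction `C1CC1/[CH:9]=[S+:2]/[O-:3].C[C:8]#[C:7]c1ccoc1>>C[C:8]1=[C:7](c2ccoc2)[C@@H:9](C2CC2)[S:2][O:3]1`. As drawn, from left to right, this step is a 1,3-dipolar cycloaddition of a sulfine (a thiocarbonyl oxide) to an alkyne. C9 carries the cyclopropyl group and is joined to S2, and S2 is joined to O3. The alkyne has a methyl group on C8 and a furan ring on C7. Two bonds form, C9-C7 and O3-C8. C9-S2 drops to a single bond, and C7-C8, drawn triple in the alkyne, is drawn double in the product. The formal charges on S2 and O3 are gone in the product.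

How high does the saddle point stand above the separated molecules? Which number does that height become in each kind of energy? And what becomes of it at other levels on the same geometries?

For all that follows, energies are given in electronic energy at ωB97M-V/def2-TZVP//B3LYP-D3(BJ)/def2-SVP in the gas phase, unless something else is named, and a barrier is counted from the separated molecules. The calculation gives a barrier of 22.0 kcal/mol in electronic energy above the separated molecules at ωB97M-V/def2-TZVP//B3LYP-D3(BJ)/def2-SVP in the gas phase.

Now the kind of energy, taken step by step from that starting point. Zero-point energy brings a barrier of 23.0 kcal/mol in electronic energy with zero-point energy above the separated molecules at ωB97M-V/def2-TZVP//B3LYP-D3(BJ)/def2-SVP in the gas phase. Enthalpy brings a barrier of 22.4 kcal/mol in enthalpy above the separated molecules at ωB97M-V/def2-TZVP//B3LYP-D3(BJ)/def2-SVP in the gas phase. The free energy of activation is the difference in Gibbs free energy between the saddle point and the separated molecules at a stated temperature and standard state. The free energy opens with a barrier of 36.8 kcal/mol in free energy (harmonic, 1 atm) above the separated molecules at ωB97M-V/def2-TZVP//B3LYP-D3(BJ)/def2-SVP in the gas phase. The treatment of low modes then brings a barrier of 37.3 kcal/mol in free energy (low modes after Grimme, 1 atm) above the separated molecules at ωB97M-V/def2-TZVP//B3LYP-D3(BJ)/def2-SVP in the gas phase. The standard state is the last choice: it brings a barrier of 34.9 kcal/mol in free energy (harmonic, 1 M) above the separated molecules at ωB97M-V/def2-TZVP//B3LYP-D3(BJ)/def2-SVP in the gas phase. With both choices made, the calculation arrives at a barrier of 35.4 kcal/mol in free energy (low modes after Grimme, 1 M) above the separated molecules at ωB97M-V/def2-TZVP//B3LYP-D3(BJ)/def2-SVP in the gas phase. As a shift, going from electronic energy to free energy (harmonic, 1 M) at B3LYP-D3(BJ)/def2-SVP in the gas phase raises the barrier, counted from the separated molecules, by 12.9 kcal/mol.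

Now the geometries stay as they are and only the level of the energy changes. The barrier in electronic energy above the separated molecules in the gas phase, always with the saddle point and the minima on both sides as optimised at B3LYP-D3(BJ)/def2-SVP, comes to 12.0 kcal/mol at B3LYP-D3(BJ)/def2-SVP, 23.6 kcal/mol at B3LYP/6-31G(d), 11.9 kcal/mol at PBE0-D3(BJ)/def2-SVP, 19.7 kcal/mol at PBE0-D3(BJ)/def2-TZVP and 22.0 kcal/mol at ωB97M-V/def2-TZVP. Each of the other levels can then be set against the level of the geometries. Taking them in turn, set against B3LYP-D3(BJ)/def2-SVP, B3LYP/6-31G(d)//B3LYP-D3(BJ)/def2-SVP raises the barrier, counted from the separated molecules, by 11.6 kcal/mol, both in electronic energy in the gas phase. Then, set against B3LYP-D3(BJ)/def2-SVP, PBE0-D3(BJ)/def2-SVP//B3LYP-D3(BJ)/def2-SVP moves the barrier, counted from the separated molecules, by 0.1 kcal/mol, which counts as about the same, both in electronic energy in the gas phase. Finally, set against B3LYP-D3(BJ)/def2-SVP, PBE0-D3(BJ)/def2-TZVP//B3LYP-D3(BJ)/def2-SVP raises the barrier, counted from the separated molecules, by 7.7 kcal/mol, both in electronic energy in the gas phase.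

Where does the step lead? The step has a reaction energy of -46.3 kcal/mol in electronic energy between the minima at the two ends of the path at ωB97M-V/def2-TZVP//B3LYP-D3(BJ)/def2-SVP in the gas phase. The path shows a reaction energy of -53.8 kcal/mol in electronic energy between the minima at the two ends of the path at B3LYP-D3(BJ)/def2-SVP in the gas phase.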